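Here is the step on our board: `COC(=O)C[N+:7](=[CH2:8])[O-:4].FC(F)(F)C(F)(F)[CH:1]=[CH2:9]>>COC(=O)C[N:7]1[CH2:8][CH2:9][C@H:1](C(F)(F)C(F)(F)F)[O:4]1`. The forecaster thought first of the pentafluoroethyl group on C1 and judged it strongly withdrawing by induction. As drawn, from left to right, this step is a 1,3-dipolar cycloaddition of a nitrone to an alkene. Partner A is `[CH2:8]=[N+:7]([O-:4])CC(=O)OC`, which bears O4, N7 and C8, and partner B is `[CH2:9]=[CH:1]C(F)(F)C(F)(F)F`, which bears C1 and C9.

Let us read the drawing before we go on. N7 of partner A carries O4, the methylene carbon C8 and a chain ending in the methyl ester. In partner B, C9 is the methylene end of the alkene and C1 carries the pentafluoroethyl group. Two bonds form, C8-C9 and O4-C1. C8-N7 and C9-C1 each drop to a single bond, and the product holds a five-membered ring.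

Now we follow the forecaster's thread. The forecaster reasoned that the fluorinated group had no pi system to conjugate with the alkene. It expected the alkene orbitals to sit lower all the same. It thought partner A moderately nucleophilic. The forecaster reasoned that the highest occupied orbital of partner A and the lowest unoccupied orbital of partner B would control the step. It expected the inductive pull to ease the climb somewhat against an unactivated alkene, and it judged that the missing conjugation would keep the step an ordinary one.

The two forming bonds come next on the board. The forecaster mistakenly placed the larger orbital coefficient at the nitrone carbon, though in a nitrone's highest occupied orbital it lies on the oxygen, and so argued that C8-C9 joins that coefficient to the open alkene terminus. It expected that bond to be the shorter of the two at the transition state, and it expected O4-C1 to trail because that bond forms at the carbon bearing the fluorinated group. The forecaster concluded that the transition state would be early because both forming bonds would stay well beyond their final lengths and the activation would be mild.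

Now we clear a corner of the board and turn to the calculation. We start with the path: the path runs in one stage. How high is the climb? Unless something else is named, an energy here is an electronic energy at ωB97M-V/def2-TZVP on geometries from B3LYP-D3(BJ)/def2-SVP in the gas phase and a barrier is counted from the complex of the two partners. The calculation gives a barrier of 16.1 kcal/mol at ωB97M-V/def2-TZVP//B3LYP-D3(BJ)/def2-SVP in the gas phase, in electronic energy, above the complex of the two partners. The blind forecast of 14.0 kcal/mol for the barrier in electronic energy above the complex of the two partners at ωB97M-V/def2-TZVP//B3LYP-D3(BJ)/def2-SVP in the gas phase proved 2.1 kcal/mol too low. For the step as a whole we note a reaction energy of -31.1 kcal/mol at ωB97M-V/def2-TZVP//B3LYP-D3(BJ)/def2-SVP in the gas phase, in electronic energy, between the minima at the two ends of the path.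

Let us look at the saddle point itself, which has the exo shape. The optimised structure has a C8-C9 distance of 2.14 Å at the transition state, on the way to a C8-C9 distance of 1.54 Å at the product end of the path. The blind forecast of 2.15 Å for C8-C9 at the transition state proved 0.01 Å too long, which counts as a hit. Across the forming ring we find an O4-C1 distance of 2.20 Å, on the way to an O4-C1 distance of 1.43 Å at the product end of the path. The blind forecast of 2.35 Å for O4-C1 at the transition state proved 0.15 Å too long, which counts as a hit.

What does the electronic structure say at this point? The charges are IAO charges and the bond orders are of Wiberg's kind, in the IAO basis, at B3LYP-D3(BJ)/def2-SVP. Between the two molecules, partner A has given up 0.05 e of charge at the transition state, and partner B has taken up 0.05 e of charge at the transition state. Inside the partners we read a C8-N7 bond order of 1.36 at the transition state, a C9-C1 bond order of 1.54 and an N7-O4 bond order of 1.25. Between them we read a C8-C9 bond order of 0.41 and an O4-C1 bond order of 0.30. We can put these on a common scale: C8-C9 stands at 41% of its change in bond order, and O4-C1 stands at 31% of its change in bond order. The two forming bonds have made 36% of their change in bond order on average. The blind forecast that the transition state would be early holds: the transition state is early.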